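Which bonds have to change when the silyl group in `C[Si:2](C)(C)[C@@H:1]1[CH:4]=[CH:7][CH:3]=[C:9]1OC(F)(F)F>>C[Si:2](C)(C)[C@:9]1(OC(F)(F)F)[CH:1]=[CH:4][CH:7]=[CH:3]1` shifts to its new ring carbon, and how high is the barrier of that step?

Si2-C9 has to be made and Si2-C1 has to be broken. As drawn, from left to right, this step is a [1,5]-sigmatropic shift of a silyl group around a cyclopentadiene ring.

Start with the reactant and walk around its ring of five carbons in the order C1, C4, C7, C3, C9 and back to C1. C1 is the one saturated ring carbon. It carries a hydrogen and the trimethylsilyl group, attached through Si2. C4, C7 and C3 carry one hydrogen each. C9 carries no hydrogen; it bears the trifluoromethoxy group, attached through its oxygen. The two ring double bonds of the reactant are C7-C4 and C9-C3. C1 and C9 are direct neighbours in the ring, so the silicon passes to the adjacent carbon, the one that holds the oxygen substituent.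

The double bonds of the ring change places in the same step: C9-C3 drops to a single bond, C7-C4 drops to a single bond, C1-C4 rises to a double bond, and C3-C7 rises to a double bond. Silicon keeps its three methyl groups, and the trifluoromethoxy group stays whole on C9. No atom enters or leaves, so reactant and product are isomers.

New in the product is a saturated ring carbon at C9, bearing both the trimethylsilyl group and the trifluoromethoxy group, while C1 now keeps its hydrogen as a member of a ring double bond.

Gas phase, electronic energies, barriers from the reactant at its lowest located minimum; the geometries come from B3LYP-D3(BJ)/def2-SVP. This step's barrier is 17.3 kcal/mol at M06-2X/def2-TZVP and 18.1 kcal/mol at ωB97M-V/def2-TZVP: it moves by +0.8 kcal/mol. Among the 212 steps of its class computed alike the median move is +1.0 kcal/mol; between +0.7 kcal/mol and +1.1 kcal/mol lie eight of ten: this step lies inside that span. Add the class's median to a barrier at M06-2X/def2-TZVP: in eight of ten or more of these steps the sum lay within 0.3 kcal/mol of the barrier at ωB97M-V/def2-TZVP; on a next step of the class allow for as much. For this step the sum is 18.3 kcal/mol and the barrier at ωB97M-V/def2-TZVP 18.1 kcal/mol: 0.2 kcal/mol apart, within the allowance.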